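Look at the two molecules on the board, `[CH:3]#[N+:9][CH2-:4]` and `COC[CH:1]=[CH2:6]`. Both paths start from this same pair, and both stitch it into one ring. What differs is which end meets which. `[CH:3]#[N+:9][CH2-:4]` offers two carbon ends, C3 and C4, with N9 between them. Its partner offers the two carbons of its double bond: C1 carries the side chain with the ether oxygen, and C6 is a bare methylene end. How many ways can you pair those ends? Two, and each one is a path.

On path 2, C3-C1 and C4-C6 form: `[CH:3]#[N+:9][CH2-:4].COC[CH:1]=[CH2:6]>>COC[C@H:1]1[CH:3]=[N:9][CH2:4][CH2:6]1`. On path 1 the pairing is crossed, and C3-C6 and C4-C1 form: `[CH:3]#[N+:9][CH2-:4].COC[CH:1]=[CH2:6]>>COC[C@@H:1]1[CH2:4][N:9]=[CH:3][CH2:6]1`. On either path, the double bond between C1 and C6 drops to a single bond, and the triple bond between C3 and N9 drops to a double bond. Now walk round each new ring with your finger. Path 2 takes you through C1, C3, N9, C4, C6 and back to C1, which gives `COC[C@H:1]1[CH:3]=[N:9][CH2:4][CH2:6]1`. There the carbon bearing the side chain stands directly beside the ring double bond. Path 1 takes you through C1, C4, N9, C3, C6 and back to C1, which gives `COC[C@H:1]1[CH2:6][CH:3]=[N:9][CH2:4]1`. There C6 lies between that carbon and the double bond. Each product, as drawn, is a five-membered ring with one carbon-nitrogen double bond and the same side chain. The atoms are the same and the connections differ.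

Three questions are open. What do the two transition states look like? How high is each barrier? And can the calculation separate the two paths?

Start with path 2 and follow it to its saddle point. The optimised structure has 2.42 Å for C3-C1 and 2.46 Å for C4-C6 at the transition state of path 2. Now take the crossed pairing. Here the calculation locates 2.39 Å for C3-C6 and 2.49 Å for C4-C1 at the transition state of path 1.

You have both geometries, and next come their heights. What follows is electronic energy at ωB97M-V/def2-TZVP on geometries from B3LYP-D3(BJ)/def2-SVP in the gas phase wherever nothing else is named, with each barrier counted from the separated molecules. Set side by side, the barrier in electronic energy above the separated molecules at ωB97M-V/def2-TZVP//B3LYP-D3(BJ)/def2-SVP in the gas phase on path 1, 7.3 kcal/mol, and that on path 2, 6.8 kcal/mol, are about the same. Can you call the fork from those two values? Path 2 and path 1 lie too close to name a winner. Written as a single gap, the barrier in electronic energy above the separated molecules at ωB97M-V/def2-TZVP//B3LYP-D3(BJ)/def2-SVP in the gas phase of path 2 and that of path 1 lie 0.5 kcal/mol apart, which counts as about the same.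

Now look inside each transition state, and fix the measure of progress: the bond orders are of Wiberg's kind, in the IAO basis, at B3LYP-D3(BJ)/def2-SVP. On path 2, has one new bond run ahead of its partner? At the transition state of path 2, C4-C6 and C3-C1 are about equally far along. And on path 1? C3-C6 and C4-C1 are about equally far along at the transition state of path 1. Where do the saddle points stand on the way from the separated pair to the ring? The transition state is early in both paths. Compare the paths directly and you find that the two paths are about the same in the mean share of their change in bond order that the two forming bonds have made and the synchronicity, all at the transition state.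

What really differs between the paths is the ring at the end of each, with its double bond in a different place. How do those two products compare? The reaction energy in electronic energy between the separate, relaxed molecules of the two sides at ωB97M-V/def2-TZVP//B3LYP-D3(BJ)/def2-SVP in the gas phase on path 1, -78.2 kcal/mol, and that on path 2, -77.3 kcal/mol, are about the same.

One more question remains: what do the two saddle points give at the level used for the geometries? In the calculation, the barrier in electronic energy above the separated molecules at B3LYP-D3(BJ)/def2-SVP in the gas phase on path 1, 4.0 kcal/mol, and that on path 2, 4.3 kcal/mol, are about the same.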